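The groups on the reacting atoms of `N#Cc1ccc(-c2ccc(-[c:4]3[n:5][s:7][c:8](=O)[o:3]3)s2)cc1` can be read straight from the drawing. C4 carries a thiophene ring, and that thiophene carries a cyanophenyl group at its other end. C8 carries the exocyclic carbonyl oxygen. O3 bridges C4 and C8, while S7 is bonded to C8 and to N5, and N5 is bonded to C4. The heterocycle so drawn has five ring atoms.

The step as drawn is `N#Cc1ccc(-c2ccc(-[c:4]3[n:5][s:7][c:8](=O)[o:3]3)s2)cc1>>N#Cc1ccc(-c2ccc([C:4]#[N+:5][S-:7])s2)cc1.O=[C:8]=[O:3]`. The step drawn here, read from left to right, is a loss of carbon dioxide from a 1,3,4-oxathiazol-2-one to a nitrile sulfide. Two ring bonds break, C4-O3 and S7-C8, and no bond is drawn as forming. C8 keeps its carbonyl oxygen and leaves with O3 as carbon dioxide, while C4, N5 and S7 stay on the thiophene.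

The forecaster judged the height of the barrier from two expected costs, the unravelling of a delocalized ring and the creation of a poorly stabilized dipole. The forecaster reasoned that the sulfur to carbonyl carbon linkage S7-C8 would be intrinsically weak. The carbonyl group on C8 should take up electron density as that bond stretched. The forecaster thought C4-O3 would be the stiffer bond, with conjugation at C4 and partial double-bond character of its own. So S7-C8 should lengthen first, and C4-O3 should follow. The transition state should then sit midway between reactant and product, with both bonds partly broken. The forecaster expected a single concerted passage over one saddle, with no intermediate.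

The level is B3LYP-D3(BJ)/def2-SVP in the gas phase and the energies are given in electronic energy, unless something else is named; a barrier is counted from the minimum at the reactant end of the path. The bond orders are of Wiberg's kind, in the IAO basis. Take C4-O3 and S7-C8 on the climb: 27% into the stretch of the path in which the bonds change, the electronic energy at B3LYP-D3(BJ)/def2-SVP in the gas phase stands at 26.3 kcal/mol above the minimum at the reactant end of the path; C4-O3 is 1.77 Å long (bond order 0.62), S7-C8 is 2.02 Å long (0.76).

Where does the transition state lie? The transition state comes at 49% of the stretch of the path in which the bonds change. The blind forecast that the transition state would be central does not hold: judged by how far the bond changes have come, the transition state is late. The height of the saddle comes out as a barrier of 34.4 kcal/mol in electronic energy above the minimum at the reactant end of the path at B3LYP-D3(BJ)/def2-SVP in the gas phase. Beside it stands a barrier of 42.8 kcal/mol in electronic energy above the minimum at the reactant end of the path at ωB97M-V/def2-TZVP//B3LYP-D3(BJ)/def2-SVP in the gas phase. On the figure for the height: the blind forecast of 32.0 kcal/mol for the barrier in electronic energy above the minimum at the reactant end of the path at B3LYP-D3(BJ)/def2-SVP in the gas phase was 2.4 kcal/mol too low.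

Do the two bonds change together or one after the other? The blind forecast that S7-C8 would change before C4-O3 along the path does not hold: along the path C4-O3 changes before S7-C8. C4-O3 reaches half of its change at 34% of the stretch of the path in which the bonds change; S7-C8 reaches half of its change at 49% of that stretch. As for the overall form of the path, the blind forecast that the path would run in one stage holds: the path runs in one stage.

Return once more to C4-O3 and S7-C8: 98% into the stretch of the path in which the bonds change, the electronic energy at B3LYP-D3(BJ)/def2-SVP in the gas phase stands at 19.8 kcal/mol above the minimum at the reactant end of the path; C4-O3 is 2.45 Å long (bond order 0.02), S7-C8 is 2.70 Å long (0.10). At 98% of that stretch the path is not yet at its end: the energy there lies 12.0 kcal/mol above the minimum at the product end of the path. The calculation reports a reaction energy in electronic energy between the minima at the two ends of the path at B3LYP-D3(BJ)/def2-SVP in the gas phase that comes to 7.8 kcal/mol. B3LYP-D3(BJ)/def2-SVP puts this step's reaction energy too low: on the same geometries ωB97M-V/def2-TZVP gives +18.3 kcal/mol.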